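The reactant `CN(C)[C:7](=[CH2:9])[O:5][CH2:8]/[CH:2]=[CH:4]/F` can be read atom by atom. C7 stands at the centre of one end: it carries a dimethylamino group, it is doubly bonded to the methylene carbon C9, and it is singly bonded to the oxygen O5. O5 is joined to the methylene carbon C8, C8 to C2, and C2 is doubly bonded to C4, which bears the fluorine. In the product `CN(C)[C:7]([CH2:9][C@@H:4](F)[CH:2]=[CH2:8])=[O:5]` the chain has been reconnected. C9-C4 forms and O5-C8 breaks. C7-O5 rises to a double bond, as does C8-C2. C9-C7 drops to a single bond, and C2-C4 does the same. At the transition state the reacting atoms form a ring of six atoms, of chair shape.

A forecast was made from the structures alone, ahead of any number. The forecaster reasoned that a pericyclic shift of this kind should pass through one transition state, so that no intermediate would appear. The forecaster thought that the lone pair of the amino group would support the carbonyl developing at C7 as the bond from oxygen to C8 stretches, so that this bond would change before the new carbon-carbon bond. The forecaster argued that the fluorine on C4 should hold back the bond to C9, and that this would add a penalty to the barrier. The forecaster assumed that the amino group would bring the barrier down from that of an unsubstituted parent. The forecaster judged the step to be strongly downhill, and it reasoned that the transition state would sit midway along the path.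

Two conventions apply to everything below. For the energies, barriers are counted from the minimum at the reactant end of the path; unless something else is named they are given in electronic energy, in the gas phase, at B3LYP-D3(BJ)/def2-SVP. For the bonds, the bond orders are of Wiberg's kind, in the IAO basis.

The path is followed from the reactant end, and the two distances to watch are the one that closes the ring and the one that opens it. On the way up, at 23% of the stretch of the path in which the bonds change the electronic energy at B3LYP-D3(BJ)/def2-SVP in the gas phase is 15.2 kcal/mol above the minimum at the reactant end of the path, with C9-C4 at 2.47 Å (bond order 0.15), O5-C8 at 1.67 Å (0.70). The next question is where the top lies: the transition state comes at 38% of the stretch of the path in which the bonds change. On this matter of position, the blind forecast that the transition state would be central does not hold: judged by how far the bond changes have come, the transition state is early. The height found there is an 18.7 kcal/mol barrier in electronic energy above the minimum at the reactant end of the path at B3LYP-D3(BJ)/def2-SVP in the gas phase. A single-point energy on the same geometries yields a 24.0 kcal/mol barrier in electronic energy above the minimum at the reactant end of the path at ωB97M-V/def2-TZVP//B3LYP-D3(BJ)/def2-SVP in the gas phase. The blind forecast of 22.0 kcal/mol for the barrier in electronic energy above the minimum at the reactant end of the path at B3LYP-D3(BJ)/def2-SVP in the gas phase came out 3.3 kcal/mol too high.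

How do the two bonds share the stretch? In the calculation, O5-C8 reaches half of its change at 40% of the stretch of the path in which the bonds change, and C9-C4 reaches half of its change at 52% of that stretch. As for the sequence, the blind forecast that O5-C8 would change before C9-C4 along the path has the numbers leaning in its favour: they put O5-C8 ahead, though not by enough on every measure for a firm call. Regarding the profile as a whole, the forecast that the path would run in one stage holds: the path has a single stage.

What remains is the product end, where the same two distances are read once again: at 97% of the stretch of the path in which the bonds change the electronic energy at B3LYP-D3(BJ)/def2-SVP in the gas phase is 16.2 kcal/mol below the minimum at the reactant end of the path, with C9-C4 at 1.67 Å (bond order 0.91), O5-C8 at 2.36 Å (0.04).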